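`C[C:4]#[N+:3][N-:9]/[C:6](C)=[N:1]/c1ccc(C(F)(F)F)cc1`

A methyl group sits on C4 and a second methyl group sits on C6, while N1 carries a phenyl ring with a trifluoromethyl group para to that nitrogen. The step as drawn is `C[C:4]#[N+:3][N-:9]/[C:6](C)=[N:1]/c1ccc(C(F)(F)F)cc1>>C[c:4]1[n:3][n:9][c:6](C)[n:1]1-c1ccc(C(F)(F)F)cc1`. As drawn, from left to right, this step is a ring closure of an N-imidoyl nitrile imine to a 4H-1,2,4-triazole. One molecule stands on each side, and the two are isomers. In the reactant, the five atoms C4, N3, N9, C6 and N1 form an open chain with C4 and N1 at its ends. The nitrile imine part spans C4, N3 and N9: C4 is triple-bonded to N3, which bears a formal positive charge, and N9 bears a formal negative charge. The imidoyl part spans C6 and N1, joined by a double bond. The product carries no formal charges. Its ring is five-membered, with three nitrogens and two carbons. This triazole has C4 and C6 as its ring carbons and N1 as the ring nitrogen that bears the aryl group. One bond is new on the product side: C4-N1 forms and closes the ring between the two ends of the chain. No bond is gone outright; the other changes are changes of drawn order, read from a Kekulé drawing of the ring. C4-N3 drops to a double bond. N9-C6 rises to a double bond. C6-N1 drops to a single bond. A single level serves throughout, B3LYP-D3(BJ)/def2-SVP in the gas phase, for geometries and harmonic frequencies too; throughout this class one molecule becomes another; both reaction energies are differences between the reactant and the product, each at its lowest located minimum, product side less reactant side. This step's reaction energy is -49.0 kcal/mol in electronic energy and -46.8 kcal/mol with zero-point energy: a correction of +2.2 kcal/mol. With the count of molecules unchanged no vibration is won from free motion or lost to it; each vibration holds zero-point energy even at absolute zero, and the correction comes from how stiff the vibrations are on either side. Whatever the class, over 14,077 computed steps in which one molecule becomes another, the largest with 26 non-hydrogen atoms, the median correction is 0.0 kcal/mol, four in five from -0.9 kcal/mol to +1.8 kcal/mol; for a step whose class is not counted, that gives: the electronic reaction energy as it stands, margin 1.8 kcal/mol. Set apart as this class, 33 counted steps show a median correction of +2.3 kcal/mol, with +2.1 kcal/mol to +2.9 kcal/mol for four in five; this step's own correction lies inside that range. Knowing the class sharpens the estimate: add 2.3 kcal/mol to the electronic reaction energy of a further step to reach the one with zero-point energy, margin 0.6 kcal/mol, as far as that range reaches from the median; the margins told here describe the correction's spread, not the reaction energy's accuracy. This step by the coarser rule: -49.0 kcal/mol unchanged, against -46.8 kcal/mol from the calculation, a gap of 2.2 kcal/mol, outside that rule's margin of 1.8 kcal/mol. Worked with the class's median, -49.0 kcal/mol plus 2.3 kcal/mol comes to -46.7 kcal/mol, 0.1 kcal/mol from the computed -46.8 kcal/mol, inside the class's margin of 0.6 kcal/mol; on this step the class's rule is the closer of the two. With the geometries unchanged, a better level, ωB97M-V/def2-TZVP, gives this step an electronic reaction energy of -56.2 kcal/mol.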